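`C[C@@H]1[C@@H](C(F)(F)F)[C@H:6]2[CH:5]=[N:7][C@:1]1(C)[N:3]=[N:9]2`

Two bonds have to break here, C1-N3 and N9-C6, and no new bond between separate atoms has to form. Alongside them, C1-N7 rises to a double bond, C6-C5 rises to a double bond, C5-N7 drops to a single bond, and N3-N9 ends as the triple bond of the nitrogen molecule.

Drawn out, the starting material `C[C@@H]1[C@@H](C(F)(F)F)[C@H:6]2[CH:5]=[N:7][C@:1]1(C)[N:3]=[N:9]2` is a cage with C1 and C6 as its two bridgeheads. Three bridges span them: the nitrogen pair N3 and N9, the pair N7 and C5, and two saturated ring carbons, one with a methyl group and one with a trifluoromethyl group. C1 carries a methyl group of its own, and C6 carries a hydrogen. The two saturated carbons keep their groups throughout. Once the nitrogen molecule `N#N` has left, one ring of six atoms remains, `C[C:1]1=[N:7][CH:5]=[CH:6][C@H](C(F)(F)F)[C@H]1C`, with C1, N7, C5 and C6 in it beside the two saturated carbons.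

Anyone planning to lose nitrogen from a cage like this wants the height of the barrier. The saddle point of this step and the minima on both sides were optimised at B3LYP-D3(BJ)/def2-SVP, and every other level here is a single point on those geometries. Two other levels are at hand, ωB97M-V/def2-TZVP and ωB97X-D/def2-SVP. What does going to each of them do to the barrier? How high is the barrier at each level? How much energy does the step release at each?

Energies are given in electronic energy at B3LYP-D3(BJ)/def2-SVP in the gas phase, unless something else is named, and a barrier is counted from the reactant at its lowest located minimum. Taking the two other levels in turn, in electronic energy in the gas phase, the change from B3LYP-D3(BJ)/def2-SVP to ωB97M-V/def2-TZVP//B3LYP-D3(BJ)/def2-SVP raises the barrier, counted from the reactant at its lowest located minimum, by 3.3 kcal/mol. For the second of the two, in electronic energy in the gas phase, the change from B3LYP-D3(BJ)/def2-SVP to ωB97X-D/def2-SVP//B3LYP-D3(BJ)/def2-SVP raises the barrier, counted from the reactant at its lowest located minimum, by 4.7 kcal/mol.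

With the shifts in hand, the heights themselves come next. For this saddle point, the barrier in electronic energy above the reactant at its lowest located minimum in the gas phase, always with the saddle point and the minima on both sides as optimised at B3LYP-D3(BJ)/def2-SVP, comes to 6.8 kcal/mol at B3LYP-D3(BJ)/def2-SVP, 10.1 kcal/mol at ωB97M-V/def2-TZVP and 11.5 kcal/mol at ωB97X-D/def2-SVP.

Now the product side of the step. The calculation puts the step at a reaction energy of -32.1 kcal/mol in electronic energy between the separate, relaxed molecules of the two sides at B3LYP-D3(BJ)/def2-SVP in the gas phase. The next level in the row brings a reaction energy of -35.3 kcal/mol in electronic energy between the separate, relaxed molecules of the two sides at ωB97M-V/def2-TZVP//B3LYP-D3(BJ)/def2-SVP in the gas phase. The remaining level has a reaction energy of -30.4 kcal/mol in electronic energy between the separate, relaxed molecules of the two sides at ωB97X-D/def2-SVP//B3LYP-D3(BJ)/def2-SVP in the gas phase.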